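`FC(F)(F)/[CH:2]=[CH:4]/[CH+][CH:7]=[CH2:6]>>FC(F)(F)[C@H:2]1[CH2:6][CH+:7]C=[CH:4]1`

`[CH+]([CH:7]=[CH2:6])/[CH:4]=[CH:2]/[Br:9]>>C1=[CH:4][C@H:2]([Br:9])[CH2:6][CH+:7]1`

Taken from left to right as drawn, the one reaction is a 4 pi electrocyclic ring closure of a pentadienyl cation and so is the other.

One change separates the two structures: the trifluoromethyl member has a trifluoromethyl group where the bromo member has the bromine atom Br9. On the left-hand side of each stands an open chain of five carbons, a pentadienyl cation with the positive charge drawn on its central carbon and a double bond on either flank. One end of the chain is the methylene carbon C6, the other end is C2. On the right-hand side of each stands a five-membered carbon ring, also a cation. The new bond is C6-C2, and it closes the ring. C6-C7 drops to a single bond. C4-C2 drops to a single bond. A new double bond joins C4 to the carbon that bears the charge on the left, and the charge is now drawn on C7. The changed group sits on C2 on both sides, directly on an atom whose bonds change: a chain end on the left, a ring carbon bonded to C4 and C6 on the right.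

The reaction energies compared are electronic ones, for the gas phase; structures are not part of the comparison: reactants and products are those optimised at B3LYP-D3(BJ)/def2-SVP for both levels; reaction energies are ranked with their signs, the more negative being the lower, and not ranked at 1.0 kcal/mol or less apart; right-hand side less left-hand side, taken between the reactant and the product, each at its lowest located minimum: that is either member's reaction energy.

At B3LYP/def2-SVP the trifluoromethyl member shows a reaction energy of -15.1 kcal/mol, the bromo member one of -2.6 kcal/mol: the trifluoromethyl member is lower in reaction energy by 12.5 kcal/mol.

For the reaction energy at B3LYP-D3(BJ)/def2-SVP the calculation returns -17.1 kcal/mol for the trifluoromethyl member and -4.6 kcal/mol for the bromo member: the trifluoromethyl member is lower in reaction energy by 12.5 kcal/mol.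

The bromo member's reaction energy less the trifluoromethyl member's equals the energy of an exchange on paper, in which the bromo member's reaction runs forwards and the trifluoromethyl member's backwards.

Putting B3LYP-D3(BJ)/def2-SVP in place of B3LYP/def2-SVP shifts the trifluoromethyl member's reaction energy by -2.0 kcal/mol and the bromo member's by -2.0 kcal/mol: the difference stays at +12.5 kcal/mol, the same to the tenth.

Within the class (44 counted pairs from 31 reactions), the median sizes are 0.7 kcal/mol for the shift of a reaction energy and 0.4 kcal/mol for the change of a difference; in eight pairs out of ten the change stays at 0.8 kcal/mol or less; of 42 pairs with a lower member at B3LYP/def2-SVP, that member is still the lower at B3LYP-D3(BJ)/def2-SVP in 42, the other one in none, and the call is too close in none; this pair is part of that count.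

If the pair is a new one of this class, take the difference as it stands at B3LYP/def2-SVP and use that value at B3LYP-D3(BJ)/def2-SVP: eight pairs out of ten stay within 0.8 kcal/mol; the lower member stays the lower in 42 of 42 pairs that can be ranked; for a single reaction energy the median shift is 0.7 kcal/mol, above the difference's 0.4 kcal/mol yet under two times that; whether either level is right in itself, these counts do not say.

In this pair the difference is the same to the tenth at both settings, within the rule's 0.8 kcal/mol; at B3LYP/def2-SVP as at B3LYP-D3(BJ)/def2-SVP, the lower reaction energy belongs to the trifluoromethyl member.

How often such an estimate holds was counted on some computed cases of the class; for further cases it may hold less often.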